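A: Look at what sits on the reacting atoms in `C[N+:5]([B-:8](F)(F)[CH2:1][C:9](c1ccc(Cl)cc1)=[CH2:4])=[CH2:3]>>C[N:5]([B:8](F)F)[CH2:3][CH2:4][C:9](c1ccc(Cl)cc1)=[CH2:1]`. B8 carries two fluorines, N5 and the methylene C1, and its formal charge is negative. N5 carries a methyl group and, by a double bond, the methylene end C3, and its formal charge is positive. C1 is bonded to C9, and C9 carries the chlorophenyl group and, by a double bond, the methylene end C4.

B: And what changes as drawn?

A: C4-C3 forms and C1-B8 breaks. C9-C1 rises to a double bond, C4-C9 drops to a single bond, and N5-C3 drops to a single bond. The product as drawn carries no formal charges. As drawn, from left to right, this step is a transfer of the allyl group from boron to the imine carbon within the adduct of an allylborane with an imine, over a ring of six, giving an aminoborane.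

B: Where was the saddle point located, and what is its shape?

A: The saddle point and the minima on both sides were optimised at B3LYP-D3(BJ)/def2-SVP in gas phase, and each other level here is a single point on those geometries. At the saddle point the reacting atoms form a ring of six atoms, in a chair.

B: Then three things are open. How high does this saddle point lie above the reactant? How far does that number differ from level to level? And what energy separates reactant and product at each level?

A: For the energies here, the level is B3LYP-D3(BJ)/def2-SVP in the gas phase, the energies are given in electronic energy and a barrier is counted from the reactant at its lowest located minimum, unless something else is named. Let us take the shifts ahead of the barriers.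

B: What does the dispersion term do to the barrier?

A: At B3LYP-D3(BJ)/def2-SVP, in electronic energy, the D3(BJ) dispersion term lowers the barrier, counted from the reactant at its lowest located minimum, by 1.3 kcal/mol.

B: Now PBE0-D3(BJ)/def2-SVP, as a single point on the same geometries?

A: With B3LYP-D3(BJ)/def2-SVP as the reference, PBE0-D3(BJ)/def2-SVP//B3LYP-D3(BJ)/def2-SVP gives a barrier, counted from the reactant at its lowest located minimum, that is 1.6 kcal/mol lower, in electronic energy in the gas phase.

B: And PBE0-D3(BJ)/def2-TZVP?

A: With B3LYP-D3(BJ)/def2-SVP as the reference, PBE0-D3(BJ)/def2-TZVP//B3LYP-D3(BJ)/def2-SVP moves the barrier, counted from the reactant at its lowest located minimum, by no more than 0.9 kcal/mol, in electronic energy in the gas phase: the two values count as about the same.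

B: Those were shifts. What are the barriers themselves, in the same order of levels?

A: The reference for the shifts is a barrier that comes to 3.4 kcal/mol above the reactant at its lowest located minimum, in electronic energy at B3LYP-D3(BJ)/def2-SVP in the gas phase. With the dispersion term left off, the step has a barrier that comes to 4.7 kcal/mol above the reactant at its lowest located minimum, in electronic energy at B3LYP/def2-SVP//B3LYP-D3(BJ)/def2-SVP in the gas phase. The third value is a barrier that comes to 1.8 kcal/mol above the reactant at its lowest located minimum, in electronic energy at PBE0-D3(BJ)/def2-SVP//B3LYP-D3(BJ)/def2-SVP in the gas phase. The fourth value is a barrier that comes to 2.5 kcal/mol above the reactant at its lowest located minimum, in electronic energy at PBE0-D3(BJ)/def2-TZVP//B3LYP-D3(BJ)/def2-SVP in the gas phase.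

B: Now the reaction energies. The product `[CH2:1]=[C:9]([CH2:4][CH2:3][N:5](C)[B:8](F)F)c1ccc(Cl)cc1` has N5 bonded to the methyl group, to boron with its two fluorines, and to C3, and the chain through C3, C4 and C9 ends in the methylene C1. What separates it from the reactant?

A: Starting from the geometry's own level, the step has a reaction energy that comes to -24.4 kcal/mol between the reactant and the product, each at its lowest located minimum, in electronic energy at B3LYP-D3(BJ)/def2-SVP in the gas phase. With the dispersion term left off, the calculation gives a reaction energy that comes to -22.6 kcal/mol between the reactant and the product, each at its lowest located minimum, in electronic energy at B3LYP/def2-SVP//B3LYP-D3(BJ)/def2-SVP in the gas phase. The third value is a reaction energy that comes to -25.6 kcal/mol between the reactant and the product, each at its lowest located minimum, in electronic energy at PBE0-D3(BJ)/def2-SVP//B3LYP-D3(BJ)/def2-SVP in the gas phase. The fourth value is a reaction energy that comes to -25.2 kcal/mol between the reactant and the product, each at its lowest located minimum, in electronic energy at PBE0-D3(BJ)/def2-TZVP//B3LYP-D3(BJ)/def2-SVP in the gas phase.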